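Start with what is drawn, and trust nothing else yet: `[CH:7]#[N+:1][CH2-:3].C[C:8]#[C:4]c1ccccc1Cl>>C[C:8]1=[C:4](c2ccccc2Cl)[CH:7]=[N:1][CH2:3]1`. On the alkyne, C8 carries a methyl group and C4 carries an ortho-chlorophenyl group. On the other partner, C7 carries one hydrogen and is triple-bonded to N1. C3 is a methylene end on N1 with a formal negative charge, and N1 has the formal positive charge. C7-C4 forms and C3-C8 forms. The drawn product holds a five-membered ring. The step drawn here, read from left to right, is a 1,3-dipolar cycloaddition of a nitrile ylide to an alkyne.

What could be said of the height of the climb from this alone? The forecaster reasoned that the dipole was unusually reactive. It judged that neither the methyl group nor the chlorophenyl group was a strong acceptor. It expected little electronic activation from the alkyne. It reasoned that the ortho chlorine would twist the aryl ring out of conjugation, a mistake for the linear alkyne, whose triple bond stays conjugated with the ring however the ring turns. That supposed twist, it thought, should cost little and give little help. And the energy released? The forecaster reasoned that two sigma bonds would replace two pi bonds. It expected the dipole to be quenched and an alkyne pi bond to be consumed. It assumed that the ring product would gain no extra stabilisation. It concluded that the step should release a great deal of energy.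

A barrier is worth nothing until one knows what is counted and from where. What follows is electronic energy at ωB97M-V/def2-TZVP on geometries from B3LYP-D3(BJ)/def2-SVP in the gas phase, with each barrier counted from the separated molecules, wherever nothing else is named. The calculation finds a barrier of 10.4 kcal/mol at ωB97M-V/def2-TZVP//B3LYP-D3(BJ)/def2-SVP in the gas phase, in electronic energy, above the separated molecules. The blind forecast of 11.0 kcal/mol for the barrier in electronic energy above the separated molecules at ωB97M-V/def2-TZVP//B3LYP-D3(BJ)/def2-SVP in the gas phase lies 0.6 kcal/mol over the calculated value and counts as a hit.

Does that number survive the vibrations? With zero-point energy the count stands at a barrier of 11.5 kcal/mol at ωB97M-V/def2-TZVP//B3LYP-D3(BJ)/def2-SVP in the gas phase, in electronic energy with zero-point energy, above the separated molecules. Enthalpy brings a barrier of 10.9 kcal/mol at ωB97M-V/def2-TZVP//B3LYP-D3(BJ)/def2-SVP in the gas phase, in enthalpy, above the separated molecules. And free energy, the quantity a sceptic asks for? The harmonic treatment delivers a barrier of 23.9 kcal/mol at ωB97M-V/def2-TZVP//B3LYP-D3(BJ)/def2-SVP in the gas phase, in free energy (harmonic, 1 atm), above the separated molecules. How much hangs on the softest vibrations? With the low modes treated after Grimme, the count comes to a barrier of 24.0 kcal/mol at ωB97M-V/def2-TZVP//B3LYP-D3(BJ)/def2-SVP in the gas phase, in free energy (low modes after Grimme, 1 atm), above the separated molecules. How much hangs on the reference? The standard state of a free energy for dissolved molecules is unit molar concentration of each species, in place of unit pressure. The molar state brings a barrier of 22.1 kcal/mol at ωB97M-V/def2-TZVP//B3LYP-D3(BJ)/def2-SVP in the gas phase, in free energy (low modes after Grimme, 1 M), above the separated molecules. Its harmonic counterpart is a barrier of 22.0 kcal/mol at ωB97M-V/def2-TZVP//B3LYP-D3(BJ)/def2-SVP in the gas phase, in free energy (harmonic, 1 M), above the separated molecules.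

One question remains: where does the count begin? The two partners also form a complex, a minimum at the reactant end of the path. From that complex the calculation has a barrier of 14.8 kcal/mol at ωB97M-V/def2-TZVP//B3LYP-D3(BJ)/def2-SVP in the gas phase, in electronic energy, above the complex of the two partners. The counterpart with Grimme's low modes is a barrier of 17.3 kcal/mol at ωB97M-V/def2-TZVP//B3LYP-D3(BJ)/def2-SVP in the gas phase, in free energy (low modes after Grimme, 1 atm), above the complex of the two partners.

And where does the step lead? The path spans a -89.0 kcal/mol reaction energy at ωB97M-V/def2-TZVP//B3LYP-D3(BJ)/def2-SVP in the gas phase, in electronic energy, between the minima at the two ends of the path. The separated sides show a -93.5 kcal/mol reaction energy at ωB97M-V/def2-TZVP//B3LYP-D3(BJ)/def2-SVP in the gas phase, in electronic energy, between the separate, relaxed molecules of the two sides. The blind forecast of -74.0 kcal/mol for the reaction energy in electronic energy between the separate, relaxed molecules of the two sides at ωB97M-V/def2-TZVP//B3LYP-D3(BJ)/def2-SVP in the gas phase lies 19.5 kcal/mol over the calculated value.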